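The ring of atoms where the bonds change has six members at the saddle point, and they come from both molecules of `F[C:3](=[CH2:8])[CH:4]=[O:6].C1C[CH:5]=[CH:7]O1>>F[C:3]1=[CH:4][O:6][C@H:5]2CCO[C@H:7]2[CH2:8]1`. The step drawn here, read from left to right, is a hetero-Diels-Alder reaction of a heterodiene with an alkene.

Heterodiene, for my notes: C8 is a methylene end, double-bonded to C3. C3 carries the fluorine and is bonded to C4, and C4 carries one hydrogen and is double-bonded to O6. The alkene partner is a five-membered ring with one ring oxygen and the double bond C7-C5. C7 is the alkene carbon bonded to that oxygen, C5 the one bonded to a ring methylene, and each has one hydrogen. Two bonds form: C8-C7 and O6-C5. C8-C3 drops to a single bond, C4-O6 drops to a single bond, C7-C5 drops to a single bond, and C3-C4 rises to a double bond. The saddle point is exo: the rest of the ring that holds C7 and C5 points away from C3 and C4. New in the product is a six-membered ring fused to the old ring at C5-C7. C3 now has its double bond to C4, C5 bears O6, and C7 bears C8.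

Measured from the separated molecules, the two barriers share one level, B3LYP-D3(BJ)/def2-SVP, which also gave geometries and harmonic frequencies; each gas counts as ideal, 1 atm, 298.15 K; in this class two molecules meet at the saddle point. Three terms lead from the electronic barrier to the free energy of activation: zero-point energy, thermal enthalpy, and minus the temperature times the entropy, each as a change. In electronic energy the barrier is 19.1 kcal/mol, in free energy 34.1 kcal/mol: this step's correction comes to +15.0 kcal/mol. Taken alone the entropy term amounts to +14.3 kcal/mol; joining two freely moving molecules into one unit at the saddle point trades translation and rotation for vibration. Over 153 counted steps of the class: a median correction of +14.6 kcal/mol, +13.8 kcal/mol to +15.5 kcal/mol for four in five; this step's correction lies inside that range. With only the electronic barrier of a further step in hand: add 14.6 kcal/mol, keep 0.9 kcal/mol as margin; at least four of five counted steps lay inside. Checked on this step itself: 33.7 kcal/mol from the rule, 34.1 kcal/mol from the calculation, a distance of 0.4 kcal/mol, inside the margin. On the same geometries the more reliable ωB97M-V/def2-TZVP gives this step an electronic barrier of 26.9 kcal/mol.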